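What has to happen, bond by bond, in `COCC[C:5]#[CH:9].C1CO[BH:3]O1>>COCC/[CH:5]=[CH:9]/[B:3]1OCCO1`?

Three bonds are at stake: C9-B3 and C5-H3 are new on the product side, and B3-H3 is gone from it. The step drawn here, read from left to right, is a hydroboration of an alkyne by a free monomeric borane, boron and hydrogen adding to one side over four centres.

On the left stand two molecules. One is a terminal alkyne, a four-carbon chain with the triple bond at one end and a methoxy group at the other. C9 is its terminal carbon, which bears a hydrogen, and C5 is the inner alkyne carbon, which bears the methoxyethyl chain. The other molecule is a cyclic borane, a five-membered ring of one boron, two oxygens and two methylene carbons. Its boron, B3, holds H3 and the two ring oxygens.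

On the right stands one molecule, an alkenyl boronic ester. C9-C5 is drawn triple on the left and double on the right. The double bond is drawn trans: the boron on C9 and the methoxyethyl chain on C5 stand on opposite sides of it, which places H3 and B3 on the same side.

Both reaction energies are taken between the separate, relaxed molecules of the two sides, the reactant side's energy being taken off the product side's; the class is one in which two molecules become one; geometries, harmonic frequencies and energies are all computed at B3LYP-D3(BJ)/def2-SVP in the gas phase. This step's reaction energy is -52.0 kcal/mol in electronic energy and -48.3 kcal/mol with zero-point energy: a correction of +3.7 kcal/mol. The correction is a change in zero-point energy, the energy that every vibration keeps even at absolute zero: one molecule made from two has more vibrations than the two had together. Whatever the class, over 22,029 computed steps in which two molecules become one, the largest with 28 non-hydrogen atoms, the middle one of the corrections is +4.5 kcal/mol; four in five stay between +3.4 kcal/mol and +5.6 kcal/mol; for a similar step of a class not counted here: add 4.5 kcal/mol to its electronic reaction energy; margin 1.1 kcal/mol. That count is mostly of cycloadditions, though, and a whole class of any kind can lie outside its margin. +4.4 kcal/mol is the median correction of 104 counted steps of this one class; four in five of them lie from +3.8 kcal/mol to +4.6 kcal/mol; this step lies under that range. To estimate the reaction energy with zero-point energy of a further step of this class, add 4.4 kcal/mol to its electronic reaction energy and allow 0.6 kcal/mol, that range's farthest reach from its median; what the margin covers is the correction's spread, not the error of a reaction energy. Worked on this step, the rule by the count of molecules gives -47.5 kcal/mol; computed: -48.3 kcal/mol; 0.8 kcal/mol apart, inside the count's margin of 1.1 kcal/mol. The class's rule yields -52.0 kcal/mol plus 4.4 kcal/mol, that is -47.6 kcal/mol, and leaves 0.7 kcal/mol to the computed -48.3 kcal/mol: outside the class's margin of 0.6 kcal/mol; of the two the class's rule lands nearer.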